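The first molecule, `[CH2:7]=[CH:3]/[CH:9]=[CH:5]/N(C)C`, is a chain of four carbon atoms with two double bonds as drawn, C5 to C9 and C3 to C7. C5 carries a dimethylamino group; C7 at the other end is a plain methylene end. The second molecule, `[CH2:8]=[CH:2][N+](=O)[O-]`, has one carbon-carbon double bond: C2 bears the nitro group and C8 is a methylene end.

Which bonds must change to reach `CN(C)[C@H:5]1[CH:9]=[CH:3][CH2:7][C@H:2]([N+](=O)[O-])[CH2:8]1`? In the product C7 is joined to C2 and C5 to C8, so two new bonds form and a six-membered ring closes. C7-C3, C9-C5 and C2-C8 each drop to a single bond. C3-C9 rises to a double bond. The nitro-bearing carbon ends up beside the former methylene end of the chain, and the amino-bearing carbon beside C8.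

What does the saddle point look like? In the optimised structure the reacting atoms form a ring of six atoms, and the arrangement is exo. This saddle point and the minima on both sides of it were optimised at B3LYP-D3(BJ)/def2-SVP; each further level named below is a single point on those structures.

How high is the barrier, and where does the product lie? A convention comes before any energy: what follows is electronic energy at B3LYP-D3(BJ)/def2-SVP in the gas phase wherever nothing else is named, with each barrier counted from the separated molecules. The step has an 8.9 kcal/mol barrier in electronic energy above the separated molecules at B3LYP-D3(BJ)/def2-SVP in the gas phase. For the ring closure the calculation finds a reaction energy of -40.4 kcal/mol in electronic energy between the separate, relaxed molecules of the two sides at B3LYP-D3(BJ)/def2-SVP in the gas phase.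

What is left when the dispersion term is taken out? The answer is a 19.4 kcal/mol barrier in electronic energy above the separated molecules at B3LYP/def2-SVP//B3LYP-D3(BJ)/def2-SVP in the gas phase. Stated as a difference, at B3LYP-D3(BJ)/def2-SVP, in electronic energy, the D3(BJ) dispersion term lowers the barrier, counted from the separated molecules, by 10.5 kcal/mol. The companion number is a reaction energy of -30.9 kcal/mol in electronic energy between the separate, relaxed molecules of the two sides at B3LYP/def2-SVP//B3LYP-D3(BJ)/def2-SVP in the gas phase.

What does the other basis set give for the same step? Here the result is a 13.3 kcal/mol barrier in electronic energy above the separated molecules at B3LYP-D3(BJ)/def2-TZVP//B3LYP-D3(BJ)/def2-SVP in the gas phase. Against the geometry's own level, going from B3LYP-D3(BJ)/def2-SVP to B3LYP-D3(BJ)/def2-TZVP//B3LYP-D3(BJ)/def2-SVP, in electronic energy in the gas phase, raises the barrier, counted from the separated molecules, by 4.4 kcal/mol. The product side comes with a reaction energy of -32.2 kcal/mol in electronic energy between the separate, relaxed molecules of the two sides at B3LYP-D3(BJ)/def2-TZVP//B3LYP-D3(BJ)/def2-SVP in the gas phase.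

Two levels remain. What does the next one give? The computed value is a 6.7 kcal/mol barrier in electronic energy above the separated molecules at PBE0-D3(BJ)/def2-SVP//B3LYP-D3(BJ)/def2-SVP in the gas phase. As a shift, going from B3LYP-D3(BJ)/def2-SVP to PBE0-D3(BJ)/def2-SVP//B3LYP-D3(BJ)/def2-SVP, in electronic energy in the gas phase, lowers the barrier, counted from the separated molecules, by 2.2 kcal/mol. Beside it stands a reaction energy of -49.9 kcal/mol in electronic energy between the separate, relaxed molecules of the two sides at PBE0-D3(BJ)/def2-SVP//B3LYP-D3(BJ)/def2-SVP in the gas phase.

And the remaining one? It yields a 12.5 kcal/mol barrier in electronic energy above the separated molecules at ωB97X-D/def2-SVP//B3LYP-D3(BJ)/def2-SVP in the gas phase, with a reaction energy of -48.6 kcal/mol in electronic energy between the separate, relaxed molecules of the two sides at ωB97X-D/def2-SVP//B3LYP-D3(BJ)/def2-SVP in the gas phase. For the barrier, going from B3LYP-D3(BJ)/def2-SVP to ωB97X-D/def2-SVP//B3LYP-D3(BJ)/def2-SVP, in electronic energy in the gas phase, raises the barrier, counted from the separated molecules, by 3.6 kcal/mol. Outside that comparison, ωB97M-V/def2-TZVP, which benchmarks usually find more accurate, gives this step a barrier of 15.6 kcal/mol and a reaction energy of -42.8 kcal/mol on the same geometries.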